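The question asks which bonds change in the step `CC[C@:5]1(C(F)(F)F)[CH2:2][C:1](=O)[O:4]1>>CC[C:5](C(F)(F)F)=[CH2:2].O=[C:1]=[O:4]`, how they change along the path, and how high its barrier stands.

C5 carries an ethyl group and a trifluoromethyl group, and it is bonded to O4 and C2. C2 is a methylene group lying between C5 and C1. C1 is the carbonyl carbon: it bears the exocyclic oxygen and is bonded to O4. The lactone ring as drawn has four members. Two bonds break, C2-C1 and C5-O4. C2-C5 rises to a double bond, and O4-C1 rises to a double bond. The drawn products show C5 and C2 as the two carbons of an alkene, with the ethyl and trifluoromethyl groups on C5 and two hydrogens on C2. C1 and O4 end up in carbon dioxide, where C1 keeps its other oxygen.

As drawn, from left to right, this step is a loss of carbon dioxide from a beta-lactone ([2+2] cycloreversion to an alkene).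

The forecaster reasoned that C5-O4 would give way first because its stretching would put positive charge on C5 and negative charge on the carboxylate-like fragment. It expected C2-C1 to follow only once the forming double bond between C5 and C2 had begun to push electron density toward the departing carboxyl unit. The ethyl group on C5 should stabilise developing positive character there. The trifluoromethyl group on the same carbon should destabilise that character and should raise the barrier again. The forecaster judged the height of the barrier by balancing the ethyl stabilisation against the trifluoromethyl penalty. It reasoned that bond breaking and pi-bond formation would be equally developed at the saddle point, so the transition state should be central. The forecaster also expected a single stage through one transition state with no intermediate.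

With those expectations stated, the path can be followed from the reactant end to the product end. What to look at along it are the lengths and bond orders of C2-C1 and C5-O4, the two ring bonds that break. For what comes next, energies are given in electronic energy at B3LYP-D3(BJ)/def2-SVP in the gas phase, unless something else is named, and a barrier is counted from the minimum at the reactant end of the path. By bond order is meant the Wiberg bond order in the IAO basis, by charge the IAO charge.

The place to look is the ring, at the two bonds that break: at 6% of the stretch of the path in which the bonds change the electronic energy at B3LYP-D3(BJ)/def2-SVP in the gas phase is 11.3 kcal/mol above the minimum at the reactant end of the path, with C2-C1 at 1.52 Å (bond order 0.93), C5-O4 at 1.70 Å (0.78).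

How high does the path go? In the calculation the climb comes out as a barrier of 39.3 kcal/mol in electronic energy above the minimum at the reactant end of the path at B3LYP-D3(BJ)/def2-SVP in the gas phase. Beside it stands a barrier of 44.6 kcal/mol in electronic energy above the minimum at the reactant end of the path at ωB97M-V/def2-TZVP//B3LYP-D3(BJ)/def2-SVP in the gas phase. The blind forecast of 46.0 kcal/mol for the barrier in electronic energy above the minimum at the reactant end of the path at B3LYP-D3(BJ)/def2-SVP in the gas phase was 6.7 kcal/mol too high.

With the height settled, the position of that saddle point along the path is next. The transition state lies at 56% of the stretch of the path in which the bonds change. The blind forecast that the transition state would be central does not hold: judged by how far the bond changes have come, the transition state is late.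

Do C5-O4 and C2-C1 change together or one after the other? Two markers speak to this: the state of each bond at the saddle point, and the place on the path where each passes its midpoint. At the transition state, C5-O4 is further along than C2-C1. C5-O4 is half changed at 41% of the stretch of the path in which the bonds change, and C2-C1 is half changed at 59% of that stretch. The blind forecast that C5-O4 would change before C2-C1 along the path has the numbers leaning in its favour: they put C5-O4 ahead, though not by enough on every measure for a firm call.

What remains is the shape of the path as a whole: the forecast that the path would run in one stage holds: the path runs in one stage.

The final look goes to the same two ring bonds: at 96% of the stretch of the path in which the bonds change the electronic energy at B3LYP-D3(BJ)/def2-SVP in the gas phase is 15.8 kcal/mol above the minimum at the reactant end of the path, with C2-C1 at 2.20 Å (bond order 0.10), C5-O4 at 2.33 Å (0.02).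

The point at 96% of that stretch is not the path's end: its energy stands 29.6 kcal/mol above the minimum at the product end of the path. The step comes with a reaction energy in electronic energy between the minima at the two ends of the path at B3LYP-D3(BJ)/def2-SVP in the gas phase that comes to -13.8 kcal/mol.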